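Which bonds have to be made, and which broken, in this step: `CC(C)(C)[C:5]#[N+:9][CH-:7]/[C:3](C(F)(F)F)=[N:6]/C>>CC(C)(C)[c:5]1[n:6](C)[c:3](C(F)(F)F)[cH:7][n:9]1`?

The bond to be made is C5-N6, and none has to be broken. The step drawn here, read from left to right, is a ring closure of a C-imidoyl nitrile ylide to an imidazole.

On the left stands an open chain with formal charges of opposite sign: N9 carries the plus and C7 the minus. C5 bears a tert-butyl group and is triply bonded to N9. N9 is singly bonded to C7, which carries one hydrogen. C7 is joined to C3, which bears a trifluoromethyl group and is double-bonded to N6, and N6 carries a methyl group. C5 and N6 are the two atoms that meet, at opposite ends of the five-atom chain.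

On the right stands a neutral imidazole, a single five-membered ring with no formal charges. As the product is drawn, C5-N9 drops to a double bond, C3-N6 drops to a single bond, and C7-C3 rises to a double bond. C5 is now bonded to both nitrogens. N6 has three single bonds, to C5, to C3 and to its methyl group, while N9 bears no substituent and has only its two ring bonds.

By reaction energy is meant the difference between the reactant and the product, each at its lowest located minimum; the geometries come from B3LYP-D3(BJ)/def2-SVP and stay the same at both levels; electronic energies in the gas phase are used throughout. From B3LYP-D3(BJ)/def2-SVP to ωB97M-V/def2-TZVP this step's reaction energy goes from -59.8 kcal/mol to -67.1 kcal/mol; that is a shift of -7.3 kcal/mol. Within the class, over 77 counted steps, shifts run from -8.3 kcal/mol to -6.1 kcal/mol in eight cases of ten, with a median of -7.2 kcal/mol; among those counted, this step lies inside that span. For a further step of this class, take 7.2 kcal/mol off the value at B3LYP-D3(BJ)/def2-SVP, and the result estimates that step's reaction energy at ωB97M-V/def2-TZVP, with a margin of 1.1 kcal/mol (how far that span reaches from its median); what the margin covers is the shift's spread among the counted steps, not the error of either level. Worked on this step, -59.8 kcal/mol less 7.2 kcal/mol makes -67.0 kcal/mol, where ωB97M-V/def2-TZVP gives -67.1 kcal/mol, 0.1 kcal/mol away, inside the margin; without the median shift the two values lie 7.3 kcal/mol apart.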